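`C[C:8]1=[C:7](C2CCC2)[CH2:5][CH:3]=[CH:11][CH2:4]1`

A methyl group sits on C8 and a cyclobutyl group on C7, the two carbons of one ring double bond. C7 is bonded to C5 and C8 to C4, and C5 and C4 are the two saturated ring carbons, each carrying two hydrogens. The other ring double bond joins C3 and C11. The reaction is drawn as `C[C:8]1=[C:7](C2CCC2)[CH2:5][CH:3]=[CH:11][CH2:4]1>>C[c:8]1[c:7](C2CCC2)[cH:5][cH:3][cH:11][cH:4]1.[H][H]`. The step drawn here, read from left to right, is a loss of dihydrogen from a cyclohexa-1,4-diene to an arene.

What must change? C5-H5 and C4-H4 break, H5-H4 forms, and the ring ends as an arene with the methyl and cyclobutyl groups on neighbouring carbons.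

What can be foreseen from the drawing? One would expect the two alkyl groups to do little, and the step should behave as the parent elimination. The forecaster reasoned that both bonds to hydrogen had to stretch substantially before the new bond was well formed. It concluded that the barrier should stand well above what the gain of the arene alone would suggest. For the overall energy, the forecaster reasoned that the gain of the arene should roughly pay for trading two carbon-hydrogen bonds for one bond between the hydrogens. It expected the step to lie close to thermoneutral and slightly downhill.

How high is the climb? Here barriers are counted from the reactant at its lowest located minimum; unless something else is named they are given in electronic energy, in the gas phase, at ωB97M-V/def2-TZVP//B3LYP-D3(BJ)/def2-SVP. The calculation arrives at a barrier of 48.7 kcal/mol in electronic energy above the reactant at its lowest located minimum at ωB97M-V/def2-TZVP//B3LYP-D3(BJ)/def2-SVP in the gas phase. The blind forecast of 46.0 kcal/mol for the barrier in electronic energy above the reactant at its lowest located minimum at ωB97M-V/def2-TZVP//B3LYP-D3(BJ)/def2-SVP in the gas phase came out 2.7 kcal/mol too low.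

Where can the count begin? The path has a starting point of its own, and there the calculation shows a barrier of 48.7 kcal/mol in electronic energy above the minimum at the reactant end of the path at ωB97M-V/def2-TZVP//B3LYP-D3(BJ)/def2-SVP in the gas phase.

What do other levels make of the same structures? With the saddle point and the minima on both sides kept as optimised at B3LYP-D3(BJ)/def2-SVP, the barrier in electronic energy above the reactant at its lowest located minimum in the gas phase comes to 44.9 kcal/mol at B3LYP-D3(BJ)/def2-SVP, 44.9 kcal/mol at PBE0-D3(BJ)/def2-TZVP, 50.3 kcal/mol at ωB97X-D/def2-TZVP and 48.7 kcal/mol at ωB97M-V/def2-TZVP. Set against the level of the geometries, going from B3LYP-D3(BJ)/def2-SVP to PBE0-D3(BJ)/def2-TZVP//B3LYP-D3(BJ)/def2-SVP, in electronic energy in the gas phase, moves the barrier, counted from the reactant at its lowest located minimum, by 0.0 kcal/mol, which counts as about the same. The remaining comparison concerns the range-separated case: going from B3LYP-D3(BJ)/def2-SVP to ωB97X-D/def2-TZVP//B3LYP-D3(BJ)/def2-SVP, in electronic energy in the gas phase, raises the barrier, counted from the reactant at its lowest located minimum, by 5.4 kcal/mol.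

Where does the step lead? The path ends with a reaction energy of -1.7 kcal/mol in electronic energy between the minima at the two ends of the path at ωB97M-V/def2-TZVP//B3LYP-D3(BJ)/def2-SVP in the gas phase. The same path shows a reaction energy of -4.1 kcal/mol in electronic energy between the minima at the two ends of the path at B3LYP-D3(BJ)/def2-SVP in the gas phase. The two products have a reaction energy of -0.2 kcal/mol in electronic energy between the separate, relaxed molecules of the two sides at ωB97M-V/def2-TZVP//B3LYP-D3(BJ)/def2-SVP in the gas phase. The blind forecast of -1.0 kcal/mol for the reaction energy in electronic energy between the separate, relaxed molecules of the two sides at ωB97M-V/def2-TZVP//B3LYP-D3(BJ)/def2-SVP in the gas phase came out 0.8 kcal/mol too low, which counts as a hit.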